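`CS[C:6]#[CH:7].C[S:4][OH:9]`

Two bonds have to be made, C7-H9 and C6-S4, and one has to be broken, O9-H9. The reaction as drawn is `CS[C:6]#[CH:7].C[S:4][OH:9]>>CS[C:6](=[CH2:7])[S@@:4](C)=[O:9]`. As drawn, from left to right, this step is a syn addition of a sulfenic acid to an alkyne over five centres, giving the vinyl sulfoxide.

The alkyne `CS[C:6]#[CH:7]` carries a methylthio group on C6, and C7 is its terminal carbon with one hydrogen. The sulfenic acid `C[S:4][OH:9]` has a methyl group on S4; S4 is joined to O9, and O9 bears H9. The atoms C6 and C7 come from the alkyne, and S4, O9 and H9 come from the sulfenic acid. H9 has to pass from O9 to C7, while S4 takes up a new bond to C6.

The product `CS[C:6](=[CH2:7])[S@@:4](C)=[O:9]` has C6 bound to the methylthio group, to S4 and, by a double bond, to C7. Both sulfur atoms thus end up on C6. C7 is now a methylene end that holds the former H9 and the hydrogen it already bore. S4 keeps its methyl group and is drawn with a double bond to O9. The triple bond C7-C6 of the alkyne is drawn double in the product, and the two methyl groups are drawn unchanged on both sides. Height and timing have to come from the calculation.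

Here, unless the sentence names something else, read every energy as electronic energy at B3LYP-D3(BJ)/def2-SVP in the gas phase and every barrier as measured from the complex of the two partners. Bond orders are Wiberg bond orders in the IAO basis and charges are IAO charges.

Where does the transition state lie? 47% of the stretch of the path in which the bonds change lies before the transition state. Judged by how far the bond changes have come at the transition state, 38% on average (under 40% early, over 60% late), the transition state is early; the per cent of the stretch says where it lies on the way, which is another measure.

The atoms to look at now are H9, between O9 and C7, and the pair C6 and S4. At 47% of the stretch of the path in which the bonds change, the electronic energy at B3LYP-D3(BJ)/def2-SVP in the gas phase is 15.0 kcal/mol above the complex of the two partners, with C7-H9 at 1.46 Å (bond order 0.36), C6-S4 at 2.44 Å (0.34), O9-H9 at 1.15 Å (0.52). The climb to the transition state comes out as a 15.0 kcal/mol barrier above the complex of the two partners, in electronic energy at B3LYP-D3(BJ)/def2-SVP in the gas phase. Beside it stands an 18.7 kcal/mol barrier above the complex of the two partners, in electronic energy at ωB97M-V/def2-TZVP//B3LYP-D3(BJ)/def2-SVP in the gas phase.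

Do O9-H9 and C7-H9 change together, or one after the other? Along the path O9-H9 and C7-H9 change together. O9-H9 and C7-H9 are about equally far along at the transition state. Along the path the bonds change in one stage.

And the link between the two partners: at which point of the stretch does C6-S4 reach the midpoint of its change? C6-S4 reaches half of its change at 52% of the stretch of the path in which the bonds change.

The next bond to ask about is O9-H9. At 98% of the stretch of the path in which the bonds change, the electronic energy at B3LYP-D3(BJ)/def2-SVP in the gas phase is 12.8 kcal/mol below the complex of the two partners, with C7-H9 at 1.10 Å (bond order 0.89), C6-S4 at 2.01 Å (0.73), O9-H9 at 2.00 Å (0.04). The path goes on beyond the point at 98% of that stretch: the energy there is still 5.0 kcal/mol above the minimum at the product end of the path. The calculation finds a reaction energy that comes to -17.8 kcal/mol between the minima at the two ends of the path, in electronic energy at B3LYP-D3(BJ)/def2-SVP in the gas phase. The def2-SVP basis is too small for the bonds of oxidised sulfur. On the same geometries the more reliable ωB97M-V/def2-TZVP gives this step a reaction energy of -25.2 kcal/mol.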